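Which bonds change in the step `OC[C:9]([O:6][CH2:7][CH:5]=[CH2:3])=[CH2:1]>>OC[C:9](=[O:6])[CH2:1][CH2:3][CH:5]=[CH2:7]`, and how high is its barrier?

The ring in which the bonds change holds six atoms at the saddle point, C1, C9, O6, C7, C5 and C3, and its shape there is a boat. The reactant `[CH2:3]=[CH:5][CH2:7][O:6][C:9](=[CH2:1])CO` is an open chain. Read along that chain, C1 is a terminal methylene carbon double-bonded to C9; C9 also bears the hydroxymethyl group and the ether oxygen O6; O6 is joined on its other side to the methylene carbon C7; C7 is joined to C5; and C5 is double-bonded to the terminal methylene carbon C3. The reactant thus holds two carbon-carbon double bonds, C1-C9 and C5-C3, linked through O6 and C7. The two ends of this six-atom chain, C1 and C3, have no bond between them.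

Joining those ends closes the ring: C1-C3 forms, a new carbon-carbon bond. On the opposite side of the ring, O6-C7 breaks. One bond therefore forms and one breaks, and the other four ring bonds change their order. C9-O6 rises to a double bond, which gives the ketone group. C7-C5 rises to a double bond. C1-C9 drops to a single bond, and C5-C3 drops to a single bond. The product `[CH2:7]=[CH:5][CH2:3][CH2:1][C:9](=[O:6])CO` is again an open chain: the hydroxymethyl group stands on the ketone carbon C9, C1 and C3 are two methylene links, and C5 and C7 carry the terminal double bond. The three-carbon unit C7, C5, C3 is held to O6 through C7 in the reactant and to C1 through C3 in the product. The hydroxymethyl group stands outside the ring, and none of its bonds changes.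

How high is the barrier to this change?

Each number in a solvent rests on single points at the gas-phase geometries, in electronic energy at B3LYP-D3(BJ)/def2-SVP, and is set against the gas phase; the barrier is counted from the minimum at the reactant end of the path; up to 0.5 kcal/mol counts as about the same. The calculation finds a barrier of 27.3 kcal/mol in the gas phase. The conductor-like model lowers the barrier by 0.7 kcal/mol in acetonitrile and lowers it by 0.4 kcal/mol in toluene: the second counts as about the same as in the gas phase. SMD lowers the barrier by 0.7 kcal/mol in acetonitrile and lowers it by 0.7 kcal/mol in toluene. The conductor-like model and SMD lie within 0.5 kcal/mol of each other in the barrier, for each solvent. Charges are IAO charges. The labelled atoms are, as drawn, the carbons C1, C3, C5, C7 and C9 and the oxygen O6, and at them C1-C3 forms, O6-C7 breaks, C9-O6 rises to a double bond, C7-C5 rises to a double bond, C1-C9 drops to a single bond and C5-C3 drops to a single bond. The labelled atoms bear 0.14 e more charge, whatever its sign, at the transition state than at the reactant end of the path. In every 100 steps computed alike whose labelled atoms bear over 0.10 e more charge, signs aside, at the transition state, acetonitrile in the conductor-like model lowers the barrier in 64, raises it in 16 and leaves it about the same in 20: this step belongs to the 64 with the lower barrier; in SMD acetonitrile lowers this step's barrier.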